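`[H]/[C-:3]=[N+:1](\C)[C:4]#N`

Study note for later: the ring of atoms to keep in view is C3, N1 and C4, three atoms at the saddle point, in the reaction `[H]/[C-:3]=[N+:1](\C)[C:4]#N>>C/[N:1]=[CH:3]/[C:4]#N`. In this step, as in every member of its class, a carbon-carbon bond forms and a carbon-nitrogen bond breaks; the members are steps that start from one molecule, all from a public data set and recomputed here. The class takes in which changing bonds share an atom and leaves out all else in a structure; in size the members go up to 10 non-hydrogen atoms.

Start with the reactant, a small open-chain molecule of five non-hydrogen atoms built around N1. Three groups are attached to N1: a methyl group, the cyano group through its carbon C4, and C3 through a double bond. N1 carries a formal positive charge. C3 carries a formal negative charge and one hydrogen, and it has no other substituent. The molecule as a whole is neutral, with its two formal charges on neighbouring atoms. C4 has two partners as drawn: N1, and the terminal nitrogen of the cyano group through a triple bond. C3 and C4 are not bonded in the reactant; each is bonded to N1, and that shared neighbour is the whole connection between them.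

The two bonds marked by the drawing share C4: C3-C4 forms and N1-C4 breaks. C4 changes its partner from N1 to C3.

The product is an imine with the cyano group on carbon. Its new bond is C3-C4: C3 now bears the hydrogen and the cyano group, N1 bears the methyl group alone, and the drawing has no formal charges.

B3LYP-D3(BJ)/def2-SVP for energies, geometries and harmonic frequencies alike, an ideal gas at 298.15 K and 1 atm; in this class one molecule passes through the saddle point, and barriers count from the minimum at the reactant end of the path. Three terms lead from the electronic barrier to the free energy of activation: zero-point energy, thermal enthalpy, and minus the temperature times the entropy, each as a change. This step's barrier is 35.0 kcal/mol in electronic energy and 32.9 kcal/mol in free energy: a correction of -2.1 kcal/mol. Taken alone the entropy term amounts to -0.3 kcal/mol; with one molecule, translation is kept and rotation nearly so, and what changes is vibration. -1.6 kcal/mol is the median correction over 135 of the class's steps, and -3.1 kcal/mol to -0.2 kcal/mol holds four in five of them; the step told here lies inside that range. With only the electronic barrier of a further step in hand: take off 1.6 kcal/mol, keep 1.5 kcal/mol as margin; at least four of five counted steps lay inside. Tried on this step: 35.0 kcal/mol with 1.6 kcal/mol taken off comes to 33.4 kcal/mol; the calculation gives 32.9 kcal/mol: 0.5 kcal/mol off, inside the margin.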